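The forecaster could see the structures and the bonds that change, and it could see no number of the calculation. The reaction as drawn is `C(Sc1ccccc1OC)C(C[N:6]([C@H]1CSc2ccccc2OC1)CCC[CH2:2][Br:1])=C>>c1(OC)ccccc1SCC(=C)C[N+:6]1([C@@H]2COc3c(cccc3)SC2)[CH2:2]CCC1.[Br-:1]`. In kind, the step is a cyclisation in which an amine drives out bromide from its own chain. In the reactant, N6 is a neutral nitrogen with three carbon substituents, and one of them is a four-carbon chain whose terminal carbon C2 bears Br1. N6-C2 forms and C2-Br1 breaks. The other two substituents of N6 remain attached in the product. The product holds a five-membered ring with a positively charged nitrogen, and bromide appears as a separate ion.

The forecaster reasoned that the main cost would be charge separation, since a neutral amine and an alkyl bromide would become an ion pair. Attraction within the developing ion pair should help. The forecaster thought the tether would bend the approach somewhat and add a small cost. It judged that the two large groups on nitrogen would hinder the attack a little. Bromide should be a good leaving group, and an alkylated amine should be a better nucleophile than ammonia. The forecaster concluded that these two features would lower the barrier relative to simple gas-phase cases. It pictured a strongly polar and fairly late transition state, with the carbon-bromine bond strongly stretched and the new nitrogen-carbon bond fairly short. The forecaster inferred from this one value for the barrier and one transition-state length for each changing bond.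

The coordinates and energies were computed with a neural network potential, OrbMol v2. Values are gas-phase electronic energy, measured from the minimum at the start of the path, unless noted. The calculation gives a barrier of 28.3 kcal/mol. The blind guess of 23.0 kcal/mol for the barrier ended up 5.3 kcal/mol too low. The step as a whole carries a reaction energy of 14.1 kcal/mol, from one end of the path to the other, where the products remain together as an ion pair. GFN2-xTB gave the bond orders, of Wiberg's kind. The saddle point has a bond order of 0.50 for C2-Br1 at the saddle and a bond order of 0.36 for N6-C2. Turning to distances, the optimised structures show a C2-Br1 distance of 1.96 Å at the path's reactant end and C2-Br1 measuring 2.60 Å in the transition state. The guess of 2.55 Å for C2-Br1 was 0.05 Å too short. The other changing bond appears with N6-C2 measuring 2.03 Å in the transition structure and N6-C2 measuring 1.54 Å at the path's end. The blind forecast of 2.05 Å for N6-C2 in the transition structure lay 0.02 Å too long. The barrier comes from a single initial conformer. The potential imitates ωB97M-V with def2-TZVPD. The uphill reaction energy belongs to the gas phase. A polar solvent stabilises the ammonium and bromide ions, and there such a ring closure runs downhill.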